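`CC(=O)N(C)[C:6]1=[C:1](C(F)(F)F)[N:9](C)[C:5](=[O:3])[C:4]1=O>>CC(=O)N(C)[C:6](/[C:1](C(F)(F)F)=[N:9]/C)=[C:4]=O.[C-:5]#[O+:3]`

`CC(C)O[C:6]1=[C:1](C(F)(F)F)[N:9](C)[C:5](=[O:3])[C:4]1=O>>CC(C)O[C:6](/[C:1](C(F)(F)F)=[N:9]/C)=[C:4]=O.[C-:5]#[O+:3]`

Taken from left to right as drawn, the one reaction is a loss of carbon monoxide from a pyrrole-2,3-dione to an imidoylketene and so is the other.

One group separates the two reactions: the group on C6. The acetyl(methyl)amino member joins C6 to a nitrogen atom bearing a methyl and an acetyl group; the isopropoxy member joins it to an oxygen atom bearing an isopropyl group. The left-hand side of each reaction is a single molecule, a five-membered ring of four carbons and one nitrogen. Around the ring run C6, C1, N9, C5 and C4, with a double bond between C6 and C1; C1 bears a trifluoromethyl group, N9 a methyl group, and C5 the carbonyl oxygen O3, while C4 is a second carbonyl carbon. The right-hand side of each reaction is two molecules: carbon monoxide, made up of C5 and O3, and an open-chain imidoylketene. N9-C5 and C5-C4 are gone, which opens the ring and detaches C5 with O3. The right-hand side joins no pair of atoms that was unjoined on the left: C5-O3 becomes a triple bond, N9-C1 rises to a double bond, C4-C6 rises to a double bond in the ketene unit, and C6-C1 drops to a single bond. The changed group stands on C6 on both sides, and C6 is itself an atom whose bonds change. On the left-hand side C1 and C4 are its ring neighbours, and N9 and C5 lie two bonds from C6; on the right-hand side C6 is the ketene carbon that bears the group and C1.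

Reactants and products keep the structures optimised at B3LYP-D3(BJ)/def2-SVP, where their harmonic frequencies are computed as well; lower means more negative or less positive, and a lower member is named only where the two differ by more than 1.0 kcal/mol; one definition serves both members: right-hand side less left-hand side, taken between the separate, relaxed molecules of the two sides; neither the level nor the medium changes: each number is a reaction energy at B3LYP-D3(BJ)/def2-SVP in the gas phase; in the zero-point-corrected energy each molecule's electronic energy is raised by the zero-point energy of its harmonic vibrations.

The reaction energies in electronic energy are 39.7 kcal/mol (the acetyl(methyl)amino member) and 45.8 kcal/mol (the isopropoxy member), so that the acetyl(methyl)amino member lies 6.1 kcal/mol lower.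

In the zero-point-corrected energy, 34.9 kcal/mol is computed as the reaction energy of the acetyl(methyl)amino member, 41.2 kcal/mol as that of the isopropoxy member; the acetyl(methyl)amino member's reaction energy is the lower of the two, by 6.3 kcal/mol.

The difference, the isopropoxy member's reaction energy less the acetyl(methyl)amino member's, is itself a reaction energy: that of a formal exchange, the isopropoxy member's reaction run forwards and the acetyl(methyl)amino member's run backwards.

The acetyl(methyl)amino member's reaction energy shifts by -4.8 kcal/mol between electronic energy and the zero-point-corrected energy; the isopropoxy member's shifts by -4.6 kcal/mol; the difference between the two changes by 0.2 kcal/mol, from +6.1 kcal/mol to +6.3 kcal/mol.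

The count for this class covers 202 pairs built from 139 reactions: a reaction energy shifts by 4.8 kcal/mol in the median, a difference by 0.1 kcal/mol (sizes only); eight in ten differences change by 0.2 kcal/mol at most; ranking is possible in electronic energy for 150 pairs: in the zero-point-corrected energy the ranking comes out the same in 149, opposite in none, too close to call in 1; that count includes this pair.

If a further pair from the class is to be judged, no correction is applied: the difference in electronic energy is taken over in the zero-point-corrected energy, and eight times out of ten that misses by 0.2 kcal/mol or less; of the 150 ranked pairs the ranking survives in 149; single reaction energies are shifted at least twice as much, 4.8 kcal/mol against 0.1 kcal/mol in the median; the accuracy of the harmonic treatment is not what these counts test.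

This pair: a change of 0.2 kcal/mol in the difference, within the 0.2 kcal/mol that covers eight pairs in ten; the acetyl(methyl)amino member stays the lower member, in electronic energy and in the zero-point-corrected energy.

How often such an estimate holds was counted on some computed cases of the class; for further cases it may hold less often.

On the same geometries the more reliable ωB97M-V/def2-TZVP gives electronic reaction energies of +30.1 kcal/mol for the acetyl(methyl)amino member and +35.4 kcal/mol for the isopropoxy member.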